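Student: In `[CH2:8]=[N+:4]=[N-:5].CC(=O)[C:6]1=[CH:9]C(=O)C=CC1=O>>CC(=O)[C@:6]12C(=O)C=CC(=O)[C@H:9]1[N:5]=[N:4][CH2:8]2`, is it the methylene carbon of the diazo compound whose charge changes most on the way to the transition state?

Tutor: The drawing has diazomethane, `[CH2:8]=[N+:4]=[N-:5]`, and a quinone ring bearing an acetyl group, `CC(=O)[C:6]1=[CH:9]C(=O)C=CC1=O`, and they join to the bicyclic product `CC(=O)[C@:6]12C(=O)C=CC(=O)[C@H:9]1[N:5]=[N:4][CH2:8]2`. Two bonds form, C8-C6 and N5-C9, and the new ring holds five atoms. A word on the starting point: where the path begins, the two partners lie side by side in one complex.

In e, and in the order reactant end of the path, transition state, product end, the labelled atoms bear these IAO charges, at B3LYP-D3(BJ)/def2-SVP: C8 -0.39, -0.23, -0.17; N4 0.23, 0.13, -0.09; N5 -0.12, -0.04, -0.09; C6 -0.09, -0.10, -0.10; C9 -0.12, -0.19, -0.11.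

C8 is the methylene carbon of diazomethane, bonded to two hydrogens and to the central nitrogen N4, and among the labelled atoms C8 has become more positive by 0.16 e on the way to the transition state, more than any other. About half of the shift in charge on the labelled atoms is done by the transition state.

The Wiberg bond orders (IAO basis, at B3LYP-D3(BJ)/def2-SVP) of the bonds that change, again at the reactant end of the path, the transition state and the product end: C8-C6 0.02, 0.38, 0.94; N5-C9 0.03, 0.33, 0.96; C8-N4 1.46, 1.29, 1.00; C6-C9 1.71, 1.38, 0.97; N4-N5 2.35, 2.29, 1.98.

The synchronicity at the transition state is 0.91: it is counted only over the bonds that form or break (C8-C6 and N5-C9), not over those that only change their order, and 1 would mean that all of them have gone through the same share of their change in bond order. C6 is the ring carbon of the quinone that bears the acetyl group, and its new partner is the methylene carbon; in the mode that belongs to the single imaginary frequency of 392i cm-1 at the transition state, C8-C6 has the largest share of the stretching of the two forming bonds: 64%. Two of the changing bonds end at the methylene carbon, the new one to the quinone ring and the old one to the central nitrogen. The Wiberg orders of an atom's own changing bonds, summed at the reactant end of the path, then at the transition state, then at the product end: C8 (C8-C6 and C8-N4): 1.48, 1.67, 1.94, with a value at the transition state that is neither its lowest nor its highest by as much as 0.10. For the climb from diazomethane and the acetyl quinone to the ring of five reacting atoms, the calculation finds a 6.3 kcal/mol barrier in electronic energy above the separated molecules at ωB97M-V/def2-TZVP//B3LYP-D3(BJ)/def2-SVP in the gas phase.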